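`C1CC1[C@@H:2]([O:4][CH:6]=[CH2:5])[CH:9]=[CH2:1]`

A: At the transition state the reacting atoms form a ring of six atoms, a chair, running C1, C9, C2, O4, C6, C5 through `C1CC1[C@@H:2]([O:4][CH:6]=[CH2:5])[CH:9]=[CH2:1]>>C1CC1/[CH:2]=[CH:9]/[CH2:1][CH2:5][CH:6]=[O:4]`.

B: Where do those atoms sit in the reactant as drawn?

A: O4 is the ether oxygen. On one side it carries C6, and C6 is double-bonded to the terminal methylene C5. On the other side it carries C2, the stereocentre, and C2 holds a hydrogen, the cyclopropyl group and C9, which is double-bonded to the terminal methylene C1.

B: So the two methylene ends, C1 and C5, are the atoms that meet?

A: Yes. C5-C1 forms, the one new bond of the step. O4-C2 breaks, the one bond that goes.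

B: And the two double bonds of the reactant?

A: C9-C1 drops to a single bond and C5-C6 drops to a single bond. C2-C9 rises to a double bond and C6-O4 rises to a double bond.

B: What does the product look like, then?

A: Read it from the oxygen. C6 and O4 form an aldehyde group, C6 is joined to C5, C5 to C1, and C1 to C9. C9 and C2 carry the double bond, drawn trans, and the cyclopropyl group stays on C2.

B: Does the three-membered ring take part?

A: It is drawn intact on both sides, and none of its bonds stands among those that change. C2 is a stereocentre in the reactant and an alkene carbon in the product.

B: How high is the barrier for this step?

A: Energies are electronic, at B3LYP-D3(BJ)/def2-SVP; the barrier is counted from the minimum at the reactant end of the path; each number in a solvent rests on single points at the gas-phase geometries and is set against the gas phase; 0.5 kcal/mol or less counts as about the same. For this rearrangement the calculation finds a barrier of 23.2 kcal/mol in the gas phase.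

A: Acetonitrile lowers the barrier by 0.8 kcal/mol in the conductor-like model and lowers it by 0.9 kcal/mol in SMD.

A: Toluene lowers the barrier by 0.4 kcal/mol in the conductor-like model and lowers it by 0.8 kcal/mol in SMD: the first counts as about the same as in the gas phase.

A: Between the two solvents in the conductor-like model the barrier differs by 0.4 kcal/mol, which counts as about the same.

A: Charges are IAO charges.

B: The labelled atoms are, as drawn, C1 and C9 of the vinyl group on C2, C5 and C6 of the vinyl group on O4, and C2 and O4 themselves, and at them C5-C1 forms, O4-C2 breaks, C9-C1 and C5-C6 drop to single bonds, and C2-C9 and C6-O4 rise to double bonds.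

A: At the transition state the labelled atoms bear about as much charge, signs aside, as at the reactant end of the path.

A: In every 100 steps computed alike whose labelled atoms bear about as much charge, signs aside, at the transition state, acetonitrile in the conductor-like model lowers the barrier in 51, raises it in 16 and leaves it about the same in 33: this step belongs to the 51 with the lower barrier; in SMD acetonitrile lowers this step's barrier.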